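`C=[CH:2][CH2:7][NH:6][CH:8]1OC1N`

Which of the bonds C2-H8, C8-H8 and C7-C2 are made and which are broken in `C=[CH:2][CH2:7][NH:6][CH:8]1OC1N>>N[C@H]1O[C-:8]1[NH+:6]=[CH2:7].C=[CH2:2]`? A carbon-hydrogen bond forms, a carbon-carbon bond breaks, a carbon-hydrogen bond breaks and a carbon-nitrogen single bond becomes a double bond: this pattern the step shares with the other members of its class, steps that start from one molecule, all from two public data sets, all recomputed at one level. The sorting looks at the changing bonds and at which of them share an atom, at nothing beyond in the molecule; the members hold up to 9 non-hydrogen atoms.

What is the starting molecule? It is `C=[CH:2][CH2:7][NH:6][CH:8]1OC1N`, an allyl chain joined through a secondary amine nitrogen to a three-membered ring of two carbons and one oxygen. The chain runs from a terminal methylene through its double bond to C2, then to the methylene carbon C7, then to N6. N6 bears one hydrogen and links C7 to the ring carbon C8. C8 bears H8, the ring oxygen and the other ring carbon, and that other ring carbon carries an amino group.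

Which atoms change partners? H8 changes partner from C8 to C2: C8-H8 breaks and C2-H8 forms. C7-C2 breaks in the same step, which parts the chain between those two atoms.

What is new in the two products? C2, now bearing the former H8, and its methylene partner make up ethylene, `C=C`. In the other product, `[CH2:7]=[NH+:6][C-:8]1O[C@@H]1N`, C7-N6 rises to a double bond, with C7 a methylene end on N6. N6 carries a formal positive charge, and C8 carries a formal negative charge.

Measured from the minimum at the reactant end of the path, the two barriers share one level, B3LYP-D3(BJ)/def2-SVP in the gas phase, which also gave geometries and harmonic frequencies; in this class one molecule passes through the saddle point. Zero-point energy is what a molecule's vibrations keep at absolute zero; a barrier takes in its change from starting point to saddle point. This step's barrier goes from 72.1 kcal/mol in electronic energy to 68.4 kcal/mol with zero-point energy: by -3.7 kcal/mol. 38 steps of the class are counted: their median correction is -5.7 kcal/mol, and four of five run from -6.3 kcal/mol to -3.9 kcal/mol; this step's correction lies over that range. For a further step of the class: its electronic barrier less 5.7 kcal/mol, margin 1.8 kcal/mol: enough in at least four of five counted steps. 72.1 kcal/mol less 5.7 kcal/mol leaves 66.4 kcal/mol; computed: 68.4 kcal/mol; the gap, 2.0 kcal/mol, lies outside the margin. B3LYP-D3(BJ)/def2-SVP puts this step's electronic barrier too low: on the same geometries ωB97M-V/def2-TZVP gives 83.8 kcal/mol.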